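How does the fluorophenyl ring get from oxygen to sulfur in this molecule, and how high is the climb?

Let us begin with the drawing and take it slowly: `CS[C:2](=[S:3])[O:9][c:4]1ccc(F)cc1>>CS[C:2]([S:3][c:4]1ccc(F)cc1)=[O:9]`. On the left, C2 is the centre of the molecule. It bears three groups: a sulfur carrying a methyl group, S3 through a double bond, and O9 through a single bond. O9 is joined on its other side to C4, a carbon of the benzene ring, and the fluorine stands on the ring carbon across from C4. On the right, C2 still bears the sulfur with its methyl group, but O9 is now the double-bonded atom, and S3 carries the ring through C4.

As drawn, from left to right, this step is a 1,3 shift of an aryl group from oxygen to sulfur in O-aryl thiono compounds.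

Now compare the two sides bond by bond. C4-S3 forms and C4-O9 breaks. O9-C2 rises to a double bond, and C2-S3 drops to a single bond. S3 and O9 are both attached to C2 on each side of the arrow, so the ring carbon C4 moves between two atoms that share one neighbour.

To follow this along the calculated path, you need two conventions. Unless something else is named, an energy here is an electronic energy at B3LYP-D3(BJ)/def2-SVP in the gas phase and a barrier is counted from the minimum at the reactant end of the path. Also, by bond order is meant the Wiberg bond order in the IAO basis.

The path runs in one stage. Take the path from the reactant end and look at C4, with its distances to S3 and to O9.

At 2% of the stretch of the path in which the bonds change, the electronic energy at B3LYP-D3(BJ)/def2-SVP in the gas phase is 17.3 kcal/mol above the minimum at the reactant end of the path, with C4-S3 at 2.60 Å (bond order 0.06), C4-O9 at 1.47 Å (0.89).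

Where does the transition state lie? The transition state comes at 48% of the stretch of the path in which the bonds change. And how far along is that point by the bond orders? Early or late is judged here by the bond orders: on average the two forming and breaking bonds have come 53% of their way at the transition state (early under 40%, late over 60%), which makes it central; the place on the way, in per cent of the stretch, is a second measure.

Go back to C4 and its two partners, S3 and O9.

At 48% of the stretch of the path in which the bonds change, the electronic energy at B3LYP-D3(BJ)/def2-SVP in the gas phase is 41.3 kcal/mol above the minimum at the reactant end of the path, with C4-S3 at 2.32 Å (bond order 0.52), C4-O9 at 1.87 Å (0.42). The point at 48% of that stretch is not the path's end: its energy stands 55.2 kcal/mol above the minimum at the product end of the path. The step has a -13.9 kcal/mol reaction energy at B3LYP-D3(BJ)/def2-SVP in the gas phase, in electronic energy, between the minima at the two ends of the path.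

How high is the climb you asked about? The calculation gives a barrier of 41.3 kcal/mol at B3LYP-D3(BJ)/def2-SVP in the gas phase, in electronic energy, above the minimum at the reactant end of the path. Right beside it stands a barrier of 42.9 kcal/mol at ωB97M-V/def2-TZVP//B3LYP-D3(BJ)/def2-SVP in the gas phase, in electronic energy, above the minimum at the reactant end of the path.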